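Here is the step as drawn: `COC(OC)[C:4]([C-:8](S(C)(=O)=O)[N+:7](C)=[CH2:9])=[O:3]>>COC(OC)[C:4]1=[C:8](S(C)(=O)=O)[N:7](C)[CH2:9][O:3]1`. Before I push any arrows, I look at what hangs on each reacting atom. C8 carries a formal negative charge and a methylsulfonyl group. Its neighbour N7 carries a formal positive charge and a methyl group, and it is double-bonded to C9, a methylene end. On the other side of C8 stands the carbonyl carbon C4, which bears a dimethoxymethyl group, with O3 as its oxygen. The step drawn here, read from left to right, is a ring closure of an acyl azomethine ylide to a 4-oxazoline.

The product has a five-membered ring. In the drawing, C9-O3 is the new bond that closes it, and nothing breaks outright. N7-C9 drops to a single bond, C4-O3 drops to a single bond, and C8-C4 rises to a double bond. The formal charges on C8 and N7 are gone from the product.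

That leaves a short list of things the drawing can't tell me. For those, the bond orders are of Wiberg's kind, in the IAO basis and the charges are IAO charges, at B3LYP-D3(BJ)/def2-SVP. How close are C9 and O3 at the transition state? How far has the new bond come there, and where do C8-C4, N7-C9 and C4-O3 stand? Do the bonds change in one go or in stages? What happens to the charge on the two atoms that meet? And what does the whole thing cost?

Start with the distance. The optimised structure has C9-O3 at 1.97 Å at the transition state, against C9-O3 at 1.45 Å at the product end of the path. C9-O3 has covered 39% of the way to its product bond order at the transition state, with a C9-O3 bond order of 0.41. The bonds around the ring show a C8-C4 bond order of 1.43, an N7-C9 bond order of 1.41 and a C4-O3 bond order of 1.42. The transition state is early, and along the path the bonds change in one stage.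

For the oxygen end of the new bond, the calculation has -0.48 e on O3 at the reactant end of the path and -0.43 e on O3 at the transition state. The methylene end carries -0.12 e on C9 at the reactant end of the path and -0.01 e on C9 at the transition state.

Now for the price of the ring closure. Unless the sentence names something else, read every energy as electronic energy at ωB97M-V/def2-TZVP on geometries from B3LYP-D3(BJ)/def2-SVP in the gas phase and every barrier as measured from the reactant at its lowest located minimum. How high is the climb to the transition state? The calculation gives a 3.6 kcal/mol barrier at ωB97M-V/def2-TZVP//B3LYP-D3(BJ)/def2-SVP in the gas phase, in electronic energy, above the reactant at its lowest located minimum. Where does the step end? It closes with a reaction energy of -10.8 kcal/mol at ωB97M-V/def2-TZVP//B3LYP-D3(BJ)/def2-SVP in the gas phase, in electronic energy, between the reactant and the product, each at its lowest located minimum.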